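All the forecaster could see was the structures, the bonds that change, the level and the medium. It could see no number of the calculation. I start where it started, with the drawing: `CO[c:3]1[cH:1][cH:2]o[cH:4]1.C1CC([CH:7]=[O:5])C1>>CO[C:3]1=[CH:1][C@H:2]2O[C@@H:4]1[C@@H:7](C1CCC1)[O:5]2`.

The step drawn here, read from left to right, is a hetero-Diels-Alder reaction of a diene with a heterodienophile.

Partner A is `CO[c:3]1[cH:1][cH:2]o[cH:4]1`, which bears C1, C2, C3 and C4, and partner B is `[O:5]=[CH:7]C1CCC1`, which bears O5 and C7.

I read the atoms off one by one. The five-membered ring of partner A carries the methoxy group on C3. C4 is bonded to C3 and to the ring oxygen. C2 is bonded to C1 and to the ring oxygen. In partner B, C7 is the aldehyde carbon, O5 is its oxygen, and C7 carries the cyclobutyl group. Two bonds form: C4-C7 and C2-O5. C7-O5 drops to a single bond. C3-C1 rises to a double bond, while C1-C2 and C4-C3 drop to single bonds. The ring oxygen stays bonded to C2 and C4, so it ends up as a bridge.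

Now the forecaster's line of thought. The forecaster reasoned that the methoxy group would push density onto C4. It reasoned that C4 should be the nucleophilic end and C7 the electrophilic end. The forecaster expected C4-C7 to be the shorter forming bond at the transition state. It expected C2-O5 to stay long, while it pictured O5 as only loosely approaching C2. The forecaster judged both partners to be poor. It argued that the ring would give up stabilisation on reacting. It thought that partner B would be reluctant without a Lewis acid. It reasoned that joining two molecules into one would cost entropy. The forecaster concluded that all of this should weigh on the free-energy barrier. It concluded that lopsided bond formation and a product not strongly downhill would give a central transition state.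

I go to the calculation now, one item at a time. The path has a single stage. The saddle point on it has a single imaginary frequency of 467i cm-1.

Take C4-C7. The optimised structure has a C4-C7 distance of 1.85 Å at the transition state. The forecast of 2.05 Å for C4-C7 was 0.20 Å too long. The path ends with a C4-C7 distance of 1.57 Å at the product end of the path.

Next, the bond to oxygen. Here the optimised structure has a C2-O5 distance of 2.05 Å at the transition state. The forecast of 2.35 Å for C2-O5 was 0.30 Å too long. The path ends with a C2-O5 distance of 1.45 Å at the product end of the path.

How far have these two bonds come? I need a scale for that. Charges are IAO charges and bond orders are Wiberg bond orders in the IAO basis, at B3LYP-D3(BJ)/def2-SVP. The saddle point has C4-C7 with a bond order of 0.60 at the transition state, beside C2-O5 with a bond order of 0.35. C4-C7 has covered 64% of the way to its product bond order, and C2-O5 has covered 38% of the way to its product bond order. On average the two forming bonds stand at 51% of their change in bond order. I also note a synchronicity of 0.74 at the transition state. The blind forecast that the transition state would be central holds: the transition state is central.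

Now the bonds of the ring. The calculation has C3-C1 with a bond order of 1.48 at the transition state, C4-C3 with a bond order of 1.14 and C1-C2 with a bond order of 1.28. The carbonyl pair stands as C7-O5 with a bond order of 1.34.

Charge passes between the partners as well. Partner A has given up 0.31 e of charge at the transition state, and partner B has taken up 0.31 e of charge at the transition state.

That leaves the energies. The level is M06-2X/def2-TZVP//B3LYP-D3(BJ)/def2-SVP in the gas phase, the energies are given in free energy (harmonic, 1 M) and a barrier is counted from the separated molecules, unless something else is named. I begin with the cost of bringing the partners into shape, and with what they get back from each other. The 28.0 kcal/mol of electronic energy to distort partner A, the 19.3 kcal/mol of electronic energy to distort partner B and the electronic interaction energy of -30.1 kcal/mol between them add up to the barrier of 17.2 kcal/mol in electronic energy above the separated molecules at B3LYP-D3(BJ)/def2-SVP in the gas phase.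

Then the two ends of the step. The calculation places the product side at a reaction energy of 13.1 kcal/mol between the separate, relaxed molecules of the two sides, in free energy (harmonic, 1 M) at M06-2X/def2-TZVP//B3LYP-D3(BJ)/def2-SVP in the gas phase.

One number remains, the climb itself. The step carries a barrier that comes to 34.0 kcal/mol above the separated molecules, in free energy (harmonic, 1 M) at M06-2X/def2-TZVP//B3LYP-D3(BJ)/def2-SVP in the gas phase. The blind forecast of 32.0 kcal/mol for the barrier in free energy (harmonic, 1 M) above the separated molecules at M06-2X/def2-TZVP//B3LYP-D3(BJ)/def2-SVP in the gas phase was 2.0 kcal/mol too low, which counts as a hit.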